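`Fc1cccc([N:1]=[N+:2]=[N-:4])c1.NC(=O)[CH:8]=[CH2:6]`

Look with me at the ring in which the bonds change. At the transition state the reacting atoms form a ring of five: N1, N2 and N4 from the azide, C6 and C8 from the alkene. The azide is `Fc1cccc([N:1]=[N+:2]=[N-:4])c1`, where N1 carries the fluorophenyl ring and N4 is the terminal nitrogen with the formal negative charge. The alkene is `NC(=O)[CH:8]=[CH2:6]`, where C8 carries the amide group and C6 is the methylene end. What has to happen? N1-C6 forms and N4-C8 forms. C6-C8 drops to a single bond, and N1-N2 drops to a single bond too. The outcome is `NC(=O)[C@@H:8]1[N:4]=[N:2][N:1](c2cccc(F)c2)[CH2:6]1`, in which the aryl-bearing nitrogen is joined to the methylene carbon, and the carbon next to the amide group is joined to the other end of the nitrogen chain.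

Now you want to know how high the saddle point lies. But how high above what, in which kind of energy, and by which method? You need a convention here, and it is said once: the level is ωB97M-V/def2-TZVP//B3LYP-D3(BJ)/def2-SVP in the gas phase and the energies are given in electronic energy, unless something else is named; a barrier is counted from the separated molecules. With that fixed, the calculation gives you a barrier in electronic energy above the separated molecules at ωB97M-V/def2-TZVP//B3LYP-D3(BJ)/def2-SVP in the gas phase that comes to 16.2 kcal/mol.

Is that the only figure this saddle point can carry? You can keep every geometry as it is and change just the method that evaluates the energy. Set side by side, on the geometries optimised at B3LYP-D3(BJ)/def2-SVP, the saddle point's and those of the minima on both sides, the barrier in electronic energy above the separated molecules in the gas phase comes to 10.1 kcal/mol at B3LYP-D3(BJ)/def2-SVP, 9.8 kcal/mol at PBE0-D3(BJ)/def2-SVP, 18.0 kcal/mol at ωB97X-D/def2-TZVP and 16.2 kcal/mol at ωB97M-V/def2-TZVP. These are four answers for one and the same set of structures, all of them correct as quoted. What does each step away from the method of the geometry do? Take the other small-basis functional, and set against B3LYP-D3(BJ)/def2-SVP, PBE0-D3(BJ)/def2-SVP//B3LYP-D3(BJ)/def2-SVP moves the barrier, counted from the separated molecules, by 0.3 kcal/mol, which counts as about the same, both in electronic energy in the gas phase. Take one of the range-separated functionals, and set against B3LYP-D3(BJ)/def2-SVP, ωB97X-D/def2-TZVP//B3LYP-D3(BJ)/def2-SVP raises the barrier, counted from the separated molecules, by 8.0 kcal/mol, both in electronic energy in the gas phase.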